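`C[Si:7](C)(C)[N:1](c1cccc([N+](=O)[O-])c1)[CH:8]=[O:5]`

Si7-O5 to be made, Si7-N1 to be broken: you can read both bonds off the labels in `C[Si:7](C)(C)[N:1](c1cccc([N+](=O)[O-])c1)[CH:8]=[O:5]>>C[Si:7](C)(C)[O:5]/[CH:8]=[N:1]/c1cccc([N+](=O)[O-])c1`. As drawn, from left to right, this step is a 1,3-shift of a silyl group from nitrogen to oxygen.

What are you looking at on the left? The reactant is a formamide whose nitrogen carries no hydrogen. N1 bears three groups: the silicon atom Si7, the formyl carbon C8 and an aryl ring. Which ring is that? It is a six-membered benzene ring, and it carries a nitro group meta to N1. None of the bonds of that nitro group changes in this step.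

Now go round the other reacting atoms, one at a time. Si7 carries three methyl groups, and its fourth bond goes to N1. C8 carries one hydrogen, a single bond to N1 and a double bond to O5. And O5? It is bonded to C8 alone, and as drawn it stands three bonds away from Si7, with no bond to silicon on the left-hand side.

How many bonds really come and go? One forms, Si7-O5, and one breaks, Si7-N1. The other two keep their atoms and change their order: N1-C8 rises to a double bond, and C8-O5 drops to a single bond. The three methyl groups stay on Si7, the hydrogen stays on C8 and the aryl ring stays on N1.

What is new in the product? O5 now bears Si7, N1 bears just two groups, the aryl ring and C8, and the new N1-C8 double bond is drawn with O5 and the aryl ring on opposite sides.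

Electronic energies in the gas phase, barriers from the reactant at its lowest located minimum; both levels on geometries from B3LYP-D3(BJ)/def2-SVP. Between B3LYP/def2-SVP and B3LYP-D3(BJ)/def2-SVP this step's barrier moves by +1.3 kcal/mol: from 18.8 kcal/mol to 20.1 kcal/mol. Over 92 steps of the class, computed alike, that change has a median of +1.0 kcal/mol; its middle eight tenths run from +0.5 kcal/mol to +1.4 kcal/mol: this step lies inside that span. What to allow for on a next step of this class computed alike: 0.5 kcal/mol around the barrier at B3LYP/def2-SVP with the class's median added, as in eight of ten or more of these steps. On this step itself 18.8 kcal/mol with the median added gives 19.8 kcal/mol, 0.3 kcal/mol from the 20.1 kcal/mol at B3LYP-D3(BJ)/def2-SVP: within that allowance; taken as it is, the barrier at B3LYP/def2-SVP misses that at B3LYP-D3(BJ)/def2-SVP by 1.3 kcal/mol; this step is one of the 92 steps counted.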